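The alkene `C[C:1](C)=[CH:8][N+](=O)[O-]` has two methyl groups on C1 and a nitro group on C8, with the double bond between these two carbons. The peracid `[O:4]=[C:5]([O:6][OH:10])c1ccc(F)cc1` has a 4-fluorophenyl group on its carbonyl carbon C5, and `CC(C)C(=O)OO` has an isopropyl group on that same carbon. The two members differ in this group alone. The drawn reaction of the 4-fluorophenyl member is `C[C:1](C)=[CH:8][N+](=O)[O-].Fc1ccc([C:5](=[O:4])[O:6][OH:10])cc1>>C[C:1]1(C)[C@@H:8]([N+](=O)[O-])[O:10]1.Fc1ccc([C:5]([OH:4])=[O:6])cc1`. O10 forms new bonds to C1 and C8, and the bond O10-O6 breaks. H10 passes from O10 to O4. C1-C8 drops to a single bond, C5-O4 drops to a single bond, and O6-C5 rises to a double bond. The varied group sits on C5, which is bonded to both O4 and O6.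

The forecaster reasoned that only the peracid side would matter. It argued that the 4-fluorophenyl ring would withdraw electron density and would stabilise the negative character developing on the carboxylate oxygens. The forecaster thought that the isopropyl group would push electron density into the carbonyl and would make a weaker oxygen donor. It concluded that the 4-fluorophenyl member would have the lower barrier and guessed the size of the gap.

The level is ωB97M-V/def2-TZVP//B3LYP-D3(BJ)/def2-SVP in the gas phase and the energies are given in electronic energy, unless something else is named; a barrier is counted from the separated molecules. The blind forecast that the 4-fluorophenyl member would have the lower barrier holds: the barrier in electronic energy above the separated molecules at ωB97M-V/def2-TZVP//B3LYP-D3(BJ)/def2-SVP in the gas phase for the isopropyl member, 27.8 kcal/mol, is higher than that for the 4-fluorophenyl member, 26.0 kcal/mol. As to the size of the gap, the blind forecast of 2.0 kcal/mol for the gap by which the 4-fluorophenyl member would lie below the other, both barriers taken in electronic energy above the separated molecules at ωB97M-V/def2-TZVP//B3LYP-D3(BJ)/def2-SVP in the gas phase, came out 0.2 kcal/mol too large, which counts as a hit. In the calculation, the barrier in electronic energy above the separated molecules at ωB97M-V/def2-TZVP//B3LYP-D3(BJ)/def2-SVP in the gas phase of the 4-fluorophenyl member lies 1.8 kcal/mol below that of the isopropyl member.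

For the transition states, the bond orders are of Wiberg's kind, in the IAO basis and the charges are IAO charges, at B3LYP-D3(BJ)/def2-SVP. The transition state is early in both members, and the two members are about the same in the mean share of their change in bond order that the several forming and breaking bonds have made, the charge on C1, the charge on C8, the charge on O10, the charge on H10, the charge on O6, the charge on O4 and the synchronicity, all at the transition state.

C5 carries O6, and the next bond to ask about is O10-O6. At the transition state of the 4-fluorophenyl member, O10-H10 is less advanced than O10-O6, and at the transition state of the 4-fluorophenyl member, H10-O4 is less advanced than O10-O6. O10-O6 is further along than O10-H10 at the transition state of the isopropyl member, and O10-O6 is further along than H10-O4 at the transition state of the isopropyl member. The isopropyl member also sets this bond beside one of the new bonds to the alkene: at the transition state of the isopropyl member, C8-O10 is less advanced than O10-O6.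

Then come C1-O10 and C8-O10, each set beside O10-H10. C1-O10 is further along than O10-H10 at the transition state of the 4-fluorophenyl member, and at the transition state of the 4-fluorophenyl member, O10-H10 is less advanced than C8-O10. At the transition state of the isopropyl member, O10-H10 is less advanced than C1-O10, and C8-O10 is further along than O10-H10 at the transition state of the isopropyl member. The transfer of H10 to O4 has one further entry, in the isopropyl member: at the transition state of the isopropyl member, C1-O10 is further along than H10-O4.

The step ends at the ring `CC1(C)O[C@@H]1[N+](=O)[O-]` with the acid `O=C(O)c1ccc(F)cc1` or `CC(C)C(=O)O`. For these end points, the reaction energy in electronic energy between the separate, relaxed molecules of the two sides at ωB97M-V/def2-TZVP//B3LYP-D3(BJ)/def2-SVP in the gas phase for the isopropyl member, -51.3 kcal/mol, is higher than that for the 4-fluorophenyl member, -52.5 kcal/mol. With the energies taken at the level of the geometries, the barrier in electronic energy above the separated molecules at B3LYP-D3(BJ)/def2-SVP in the gas phase for the isopropyl member, 15.4 kcal/mol, and that for the 4-fluorophenyl member, 14.8 kcal/mol, are about the same.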